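`Clc1ccccc1[C:3]([CH:2]=[C:1]=[O:10])=[O:9].CO[C:6]#[CH:4]>>CO[c:6]1[o:9][c:3](-c2ccccc2Cl)[cH:2][c:1](=[O:10])[cH:4]1`

`Clc1ccccc1[C:3]([CH:2]=[C:1]=[O:10])=[O:9].C[C:6]#[CH:4]>>C[c:6]1[o:9][c:3](-c2ccccc2Cl)[cH:2][c:1](=[O:10])[cH:4]1`

As drawn, from left to right, either reaction is a [4+2] cycloaddition of an alpha-oxoketene with an alkyne to a 4H-pyran-4-one.

One swap separates the two structures: C6 of the alkyne carries a methoxy group in the methoxy member and a methyl group in the methyl member. The methoxy group is attached to C6 through its oxygen, the methyl group through its carbon. The other partner is one and the same molecule in both reactions, `[O:10]=[C:1]=[CH:2][C:3](=[O:9])c1ccccc1Cl`. Read it as a ketene unit, with C2 double-bonded to C1 and C1 double-bonded to O10, attached to the ketone carbon C3. C3 also holds the ketone oxygen O9 and a phenyl ring with an ortho chlorine. The alkyne is terminal in both members: C4 carries a hydrogen and is triple-bonded to C6.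

Two bonds form in both reactions. O9-C6 joins the ketone oxygen to the substituted alkyne carbon, and C1-C4 joins the central ketene carbon to the terminal alkyne carbon. As drawn, nothing breaks outright; the multiple bonds shift instead. O9-C3 drops to a single bond, C2-C1 drops to a single bond, C3-C2 rises to a double bond, and C6-C4 drops to a double bond. The changed group therefore sits directly on a reacting atom, C6, which gains the new bond to O9.

The products are `CO[c:6]1[cH:4][c:1](=[O:10])[cH:2][c:3](-c2ccccc2Cl)[o:9]1` for the methoxy member and `C[c:6]1[cH:4][c:1](=[O:10])[cH:2][c:3](-c2ccccc2Cl)[o:9]1` for the methyl member. Each has a six-membered ring with one ring oxygen and a carbonyl group on the ring. Going round, the ring runs O9, C3, C2, C1, C4, C6, with O10 on C1, the aryl ring on C3 and the varied group on C6.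

Gaps of 1.0 kcal/mol or less are left uncalled; every barrier below is an electronic energy at B3LYP-D3(BJ)/def2-SVP; the energies in both media rest on the geometries optimised in the gas phase; the zero of both barriers is the separated molecules.

In the gas phase one finds a barrier of 2.8 kcal/mol for the methoxy member and of 12.3 kcal/mol for the methyl member: the methoxy member has the lower one, by 9.5 kcal/mol.

In a conductor-like polarizable continuum model of toluene, the methoxy member has a barrier of 4.1 kcal/mol and the methyl member one of 13.3 kcal/mol, a gap of 9.2 kcal/mol with the methoxy member as the lower.

The methoxy member's barrier moves by +1.3 kcal/mol from the gas phase to the conductor-like model of toluene, the methyl member's by +1.0 kcal/mol; with its sign, as the methyl member's barrier less the methoxy member's, the gap reads +9.5 kcal/mol and then +9.2 kcal/mol: a move of 0.3 kcal/mol.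

Taking the counted pairs of the class together, 299 pairs of 216 reactions, barriers move by 1.4 kcal/mol in the median, gaps by 0.2 kcal/mol, each taken without its sign; in eight of ten pairs the gap moves by 0.4 kcal/mol at most; among the 196 pairs with a called gap in the gas phase the order is the same in the conductor-like model of toluene for 181, the other way round for none and too close to call for 15; this pair is one of those counted.

When a further pair of the class is taken up, the estimate of the gap in the conductor-like model of toluene is the gap in the gas phase, to within 0.4 kcal/mol in eight cases of ten; the barriers themselves move at least twice as far: 1.4 kcal/mol in the median against 0.2 kcal/mol; these numbers are on the change of medium alone, not on how true the continuum model is.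

Here the gap moves by 0.3 kcal/mol and so lies within the 0.4 kcal/mol that eight of ten keep; the pair's order holds: the methoxy member has the lower barrier in the gas phase and in the conductor-like model of toluene.

How often such an estimate holds was counted on some computed cases of the class; for further cases it may hold less often.

Outside that comparison, on the same geometries, the more reliable ωB97M-V/def2-TZVP gives gas-phase barriers of 9.6 kcal/mol for the methoxy member and 19.8 kcal/mol for the methyl member.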